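Student: Which bonds change when this small oxygen ring opens, and what should I keep in mind for a further step of its kind?

Tutor: Start with the groups on the reacting atoms, reading them from the drawing: `FC(F)(F)[C:9]1=[CH:3][C@H:7](c2ccccc2Cl)[O:2]1>>FC(F)(F)[C:9](/[CH:3]=[CH:7]/c1ccccc1Cl)=[O:2]`. A trifluoromethyl group sits on C9, the ring carbon bonded to O2. C3, joined to C9 by the ring double bond, carries one hydrogen. C7 carries one hydrogen and a phenyl ring with a chlorine atom ortho to the point of attachment, and C7 is the stereocentre of the left-hand molecule. As drawn, from left to right, this step is a four-electron ring opening of a 2H-oxete.

The left-hand molecule is a ring of four atoms, one oxygen and three carbons. The right-hand molecule is an open chain: a trifluoromethyl ketone whose carbonyl carbon is joined to a carbon-carbon double bond, and that double bond ends at the chlorinated phenyl ring. Reading across the arrow, O2-C7 breaks. The drawing shows no pair of atoms that were apart on the left and are bonded on the right. O2-C9 rises to a double bond, and O2 becomes the carbonyl oxygen of the ketone. C9-C3 drops to a single bond. C3-C7 rises to a double bond, drawn trans, with C9 and the phenyl ring on opposite sides. The neighbours of C7 on the right are C3, a hydrogen and the phenyl ring, so the stereocentre is gone.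

Only the level of the energy changes: the geometries are those of B3LYP-D3(BJ)/def2-SVP; a reaction energy is the difference between the reactant and the product, each at its lowest located minimum; electronic energies in the gas phase are used throughout. This step's reaction energy reads -31.2 kcal/mol at B3LYP-D3(BJ)/def2-SVP and -32.1 kcal/mol at B3LYP-D3(BJ)/def2-TZVP; the shift is -0.9 kcal/mol. For this class (319 counted steps), the shift has a median of -0.9 kcal/mol, eight of ten from -1.8 kcal/mol to -0.1 kcal/mol; among those counted, this step lies inside that span. On a further step of the class, take 0.9 kcal/mol off its reaction energy at B3LYP-D3(BJ)/def2-SVP to estimate the one at B3LYP-D3(BJ)/def2-TZVP, give or take 0.9 kcal/mol, that span's farthest reach from its median; the margin tells how well the one level can stand in for the other in this class, not how accurate either is. Worked on this step, -31.2 kcal/mol less 0.9 kcal/mol makes -32.1 kcal/mol: the value at B3LYP-D3(BJ)/def2-TZVP, to the tenth.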